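What happens when these two molecules meet, and how high is the barrier between them?

Good question; let us take it slowly and start at the reactant end, where every bond still stands as drawn: `CC[C:3]#[N+:9][CH2-:7].COC(=O)O[CH:1]=[CH2:5]>>CC[C:3]1=[N:9][CH2:7][C@@H:1](OC(=O)OC)[CH2:5]1`.

Read the left side atom by atom. In the left-hand molecule an ethyl group sits on C3, C3 is triply bonded to N9, and N9 is bonded to C7. N9 carries the formal positive charge, and C7, a methylene end, carries the formal negative charge. The other molecule has a double bond between C1 and C5. C5 is a methylene end, and C1 bears the oxygen that links it to the carbonate group, which ends in a methyl group.

Now read the right side. The product as drawn holds a five-membered ring with one nitrogen in it and a carbon-nitrogen double bond. Comparing the two sides, two bonds form: C3-C5 and C7-C1. C5-C1 drops to a single bond, and C3-N9 drops to a double bond. C3 keeps its ethyl group, and C1 keeps the carbonate group.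

As drawn, from left to right, this step is a 1,3-dipolar cycloaddition of a nitrile ylide to an alkene.

The drawing alone leaves three things open, and we can take them one at a time, with the calculation as our guide. Two conventions come in here, for the energies and for the bonds. What follows is electronic energy at B3LYP-D3(BJ)/def2-SVP in the gas phase, with each barrier counted from the complex of the two partners, wherever nothing else is named. By bond order is meant the Wiberg bond order in the IAO basis. The path runs in one stage.

Where does the transition state lie? The transition state is reached at 42% of the stretch of the path in which the bonds change.

How high is the barrier at that place? The calculation gives a barrier of 11.9 kcal/mol in electronic energy above the complex of the two partners at B3LYP-D3(BJ)/def2-SVP in the gas phase. Beside it stands a barrier of 12.3 kcal/mol in electronic energy above the complex of the two partners at ωB97M-V/def2-TZVP//B3LYP-D3(BJ)/def2-SVP in the gas phase.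

How far have the two forming bonds come there? At the transition state the two forming bonds stand, on average, at 25% of their change in bond order; under 40% counts as early and over 60% as late, so it is early; the per cent of the stretch measures something else, the place on the way.

Now put your finger on C3 and C5, and on C7 and C1, the atoms of the two new bonds. Once 50% of the stretch of the path in which the bonds change lies behind, the electronic energy at B3LYP-D3(BJ)/def2-SVP in the gas phase has come to 11.2 kcal/mol above the complex of the two partners; C3-C5 measures 2.32 Å (bond order 0.34), C7-C1 measures 2.38 Å (0.34).

Stay with the same atoms, C3, C5, C7 and C1. Once 100% of that stretch lies behind, the energy has come to -46.6 kcal/mol; C3-C5 measures 1.73 Å (bond order 0.93), C7-C1 measures 1.64 Å (0.94).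

From the point at 100% of that stretch the energy has 17.7 kcal/mol yet to fall to the minimum at the product end of the path. The step as a whole carries a reaction energy of -64.3 kcal/mol in electronic energy between the minima at the two ends of the path at B3LYP-D3(BJ)/def2-SVP in the gas phase. On the same geometries the more reliable ωB97M-V/def2-TZVP gives this step a reaction energy of -73.9 kcal/mol.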